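`[CH:4]#[N+:5][CH2-:2].C/[CH:3]=[CH:7]/C`

Each reaction brings the same three-atom chain, `[CH:4]#[N+:5][CH2-:2]`, to an alkene. The chain runs from the methylene end C2 through N5 to the terminal carbon C4. The alkene carbons are C3 and C7, and C3 bears a methyl group in both partners. On C7 sits the one group that varies: a methyl group in `C/[CH:3]=[CH:7]/C`, the methyl member, and a methoxy group in `C/[CH:3]=[CH:7]/OC`, the methoxy member. C2-C7 forms and C4-C3 forms, so the varied group stands directly on an atom that receives a new bond. The products `C[C@@H]1C=NC[C@H]1C` and `CO[C@H]1CN=C[C@@H]1C` each contain a five-membered ring.

What should the swap on C7 do? The forecaster pictured the dipole as electron-rich and expected it to pair best with electron-poor alkenes. The forecaster reasoned that the methoxy group would push electron density into the alkene and work against that pairing. The methoxy group should also make C3 the richer carbon, and the forecaster thought this polarity would partly compensate. The forecaster concluded that the mismatch would slightly outweigh the gain. The methyl member should then have the lower barrier, and the forecaster guessed a figure for the gap.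

What follows is electronic energy at ωB97M-V/def2-TZVP on geometries from B3LYP-D3(BJ)/def2-SVP in the gas phase wherever nothing else is named, with each barrier counted from the separated molecules. The blind forecast that the methyl member would have the lower barrier holds: the barrier in electronic energy above the separated molecules at ωB97M-V/def2-TZVP//B3LYP-D3(BJ)/def2-SVP in the gas phase for the methyl member, 10.5 kcal/mol, is lower than that for the methoxy member, 13.4 kcal/mol. On the size of the gap, the blind forecast of 1.5 kcal/mol for the gap by which the methyl member would lie below the other, both barriers taken in electronic energy above the separated molecules at ωB97M-V/def2-TZVP//B3LYP-D3(BJ)/def2-SVP in the gas phase, came out 1.4 kcal/mol too small, which counts as a hit.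

What does the swap do to the barrier? From the methyl member to the methoxy member, the barrier in electronic energy above the separated molecules at ωB97M-V/def2-TZVP//B3LYP-D3(BJ)/def2-SVP in the gas phase of the methoxy member lies 2.9 kcal/mol above that of the methyl member. Beside it stands a second pair of barriers: the barrier in electronic energy above the separated molecules at B3LYP-D3(BJ)/def2-SVP in the gas phase for the methoxy member, 10.6 kcal/mol, is higher than that for the methyl member, 7.9 kcal/mol.

Now the transition states themselves. By bond order is meant the Wiberg bond order in the IAO basis, by charge the IAO charge, at B3LYP-D3(BJ)/def2-SVP. The transition state is early in both members. The changed carbon C7 is one end of C2-C7, and C4-C3 is the other forming bond. At the transition state of the methyl member, C2-C7 and C4-C3 are about equally far along, and C2-C7 and C4-C3 are about equally far along at the transition state of the methoxy member. Several further features can be set side by side: the two members are about the same in the mean share of their change in bond order that the two forming bonds have made, the charge on C4, the charge on C2 and the synchronicity, all at the transition state.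

Where does each step end? For the two products, the reaction energy in electronic energy between the separate, relaxed molecules of the two sides at ωB97M-V/def2-TZVP//B3LYP-D3(BJ)/def2-SVP in the gas phase for the methyl member, -74.9 kcal/mol, is lower than that for the methoxy member, -72.9 kcal/mol.

Two charges remain, those on the alkene carbons. At the atom that carries the changed group, the charge on C7 at the transition state of the methoxy member, 0.02 e, is more positive than that at the transition state of the methyl member, -0.16 e. Its partner in the alkene shows a contrast of its own: the charge on C3 at the transition state of the methoxy member, -0.19 e, is more negative than that at the transition state of the methyl member, -0.13 e.

And the charge on C3, does it go along with the barrier?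

In this pair the lower barrier in electronic energy above the separated molecules at ωB97M-V/def2-TZVP//B3LYP-D3(BJ)/def2-SVP in the gas phase goes with the less negative charge on C3 at the transition state.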